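What happens in `[CH3:3][OH:4].C/[N:7]=[CH:6]/CCc1ccccc1>>[CH2:3]=[O:4].C[NH:7][CH2:6]CCc1ccccc1`, and how high is its barrier?

The bonds to be made are H3-C6 and H4-N7, and the bonds to be broken are H3-C3 and O4-H4. Let us find those atoms in the two structures. In the alcohol `[CH3:3][OH:4]`, C3 carries three hydrogens, H3 among them, and O4 carries H4. In the imine `C/[N:7]=[CH:6]/CCc1ccccc1`, N7 carries a methyl group and is double-bonded to C6, and C6 carries one hydrogen and a two-carbon chain that ends in a phenyl ring. That ring has six carbons, and no bond in it changes.

Now follow each hydrogen. H3 starts on C3 and ends on C6, while H4 starts on O4 and ends on N7. So the carbon of the alcohol hands one hydrogen to the carbon of the imine, and the oxygen hands the other to the nitrogen: carbon to carbon, heteroatom to heteroatom.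

Look at what each heavy atom is left with. C3 now has two hydrogens and O4 has none, and C3-O4 rises to a double bond, which gives formaldehyde, `[CH2:3]=[O:4]`. C6 has two hydrogens, N7 has one, and C6-N7 drops to a single bond, which gives the secondary amine `C[NH:7][CH2:6]CCc1ccccc1`. Notice that no heavy atom changes its partner: C3 stays bonded to O4, C6 stays bonded to N7, and no bond between heavy atoms forms or breaks. All six changes, two bonds forming, two breaking and two changing order, belong to the same step. The alcohol ends up as an aldehyde and the imine as an amine, so one molecule is oxidised as the other is reduced. What remains is how high the barrier of this one step is.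

Each number in a solvent rests on single points at the gas-phase geometries, in electronic energy at B3LYP-D3(BJ)/def2-SVP, and is set against the gas phase; the barrier is counted from the complex of the two partners; up to 0.5 kcal/mol counts as about the same. For the transfer of H3 and H4, the calculation gives a barrier of 32.4 kcal/mol in the gas phase. In acetonitrile the conductor-like model lowers the barrier by 1.2 kcal/mol and SMD lowers it by 1.3 kcal/mol. In toluene the conductor-like model lowers the barrier by 0.6 kcal/mol and SMD lowers it by 0.5 kcal/mol: the second counts as about the same as in the gas phase. Of the two solvents in the conductor-like model, acetonitrile gives the lower barrier, by 0.6 kcal/mol. The charges are IAO charges. The named atoms are C3, O4, H4 and H3 of the alcohol and C6 and N7 of the imine: H3-C6 and H4-N7 form, H3-C3 and O4-H4 break, C3-O4 rises to a double bond and C6-N7 drops to a single bond. The named atoms bear 0.24 e less charge, whatever its sign, at the transition state than at the reactant end of the path. Of every 100 steps computed alike whose named atoms bear over 0.10 e less charge, signs aside, at the transition state, acetonitrile in the conductor-like model lowers the barrier in 31, leaves it about the same in 35 and raises it in 34: this step is one of the 31 with the lower barrier; in SMD acetonitrile lowers this step's barrier.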